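Two methyl groups and a trifluoroacetyl group stand on the three nitrogens of one partner, and an allyl group stands on one alkene carbon of the other, as the drawn reaction shows: `C/[N:2]=[N+:5](\C)[N-:8]C(=O)C(F)(F)F.C=CC[CH:6]=[CH2:9]>>C=CC[C@@H:6]1[N:2](C)[N:5](C)[N:8](C(=O)C(F)(F)F)[CH2:9]1`.

As drawn, from left to right, this step is a 1,3-dipolar cycloaddition of an azimine to an alkene.

The azimine, `C/[N:2]=[N+:5](\C)[N-:8]C(=O)C(F)(F)F`, is an open chain of three nitrogens, N2, N5 and N8. N2 carries a methyl group and is joined to N5 by a double bond. N5 carries the second methyl group and the formal positive charge. N8 carries the formal negative charge and is bonded to the carbonyl carbon of the trifluoroacetyl group, and the three fluorines stand on the carbon next to that carbonyl. The molecule is neutral overall.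

The alkene, `C=CC[CH:6]=[CH2:9]`, is a chain of five carbons with a double bond at each end, and the reacting double bond is C6-C9. C9 is a methylene end with two hydrogens. C6 carries one hydrogen and the allyl group, whose methylene links C6 to the second double bond of the chain. That second double bond stands unchanged in the product as drawn.

Two bonds form: N2-C6 and N8-C9. N2-N5 drops to a single bond, and C6-C9 drops to a single bond. The end of the nitrogen chain with the methyl group, N2, goes to the alkene carbon with the allyl group, C6. The end with the trifluoroacetyl group, N8, goes to the methylene end, C9.

The product, `C=CC[C@H:6]1[CH2:9][N:8](C(=O)C(F)(F)F)[N:5](C)[N:2]1C`, is a saturated ring of five atoms, three nitrogens in a row and two carbons. Around that ring the atoms run N2, N5, N8, C9 and C6. N2 and N5 each keep a methyl group, N8 keeps the trifluoroacetyl group, and C9 is now a ring methylene. The formal charges of N5 and N8 are gone in the product. C6 carries the allyl group and one hydrogen, and it is a stereocentre, drawn in one configuration.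

Energies are electronic, at B3LYP-D3(BJ)/def2-SVP in the gas phase, counted from the complex of the two partners; how far a bond has come means the share made of its change in Wiberg bond order between the path's two ends. The transition state computed for this step is the endo one.

The barrier comes to 16.4 kcal/mol, the reaction energy to -24.4 kcal/mol.

The saddle point has N2-C6 at 2.13 Å (bond order 0.41) and N8-C9 at 2.05 Å (bond order 0.40).

The 45 steps of its class, computed alike, have a median of 39% for how far the two forming bonds have come at the saddle point, and eight of ten lie between 35% and 41%; here it is 42% on the mean: this step lies at the upper edge of that span, within a point of its end.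

Halved at the median of their reaction energies, -26.9 kcal/mol, these steps show a median of 38% at the saddle points of the more downhill half and of 40% in the other half: in this class the bonds have come less far at the saddle points of the more downhill steps; this step is of the less downhill half.

Three classes computed alike, in the order of their median reaction energies, each with that median and with the median of how far the bonds have come at its saddle points: a 1,3-dipolar cycloaddition of an azide to an alkyne, 145 steps: -66.6 kcal/mol, 22%; this step's class, 45 steps: -26.9 kcal/mol, 39%; a cheletropic loss of carbon monoxide from a cyclic ketone to a diene, 333 steps: +28.4 kcal/mol, 58%.

In this step's class the bonds have come within 4 points of the class's median in eight of ten or more of the steps: so much to allow for on a next step of the class; less far the more downhill that next step is.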